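`[CuH:3]<-1(<-[P](C)(C)C)(<-[P](C)(C)C)<-[CH:1](Cc2c(-c3ccc(OC)cc3)[nH]c3nccnc23)=[CH2:4]1`

Begin with the groups next to the metal: Cu3 holds the hydrogen H3 and the alkene C1-C4, with C4 as the end carbon of that alkene. Here is the step in full: `[CuH:3]<-1(<-[P](C)(C)C)(<-[P](C)(C)C)<-[CH:1](Cc2c(-c3ccc(OC)cc3)[nH]c3nccnc23)=[CH2:4]1>>[Cu:3]([CH2:4][CH2:1]Cc1c2c(nccn2)[nH]c1-c1ccc(cc1)OC)(<-[P](C)(C)C)<-[P](C)(C)C`. How do you read this drawing? Arrows in the drawing mark ligand atoms that lend electrons to the metal, and arrows from neighbouring carbons stand together for one side-on hold. What else sits on Cu3? The ligands of Cu3 at the start include two trimethylphosphine ligands. And what hangs on the alkene? C1 carries a methylene group, and that methylene leads to a fused ring system with nitrogen atoms in its rings and a methoxyphenyl group on it, while C4 carries hydrogens alone.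

Now take the atoms that move. Which bonds change? By the drawing, C1-H3 forms while Cu3-H3 and Cu3-C1 break. In the end drawing, Cu3 stays bonded to C4. In kind, the step is an insertion of an alkene into a copper-hydrogen bond that leaves copper on the end carbon. Which way does the hydrogen go? The direction of addition was set by the drawing and not found by the calculation, and the direction that puts Cu3 on C1 is not part of this account. Does the ring system take part? No other reactive group of the molecule was examined. How are the electrons arranged? The complex was computed as a singlet throughout. OrbMol v2 (a neural network potential) provided energies and geometries; the potential was trained to reproduce ωB97M-V/def2-TZVPD, and a small network, taught at that level on copper hydride insertions that leave copper on the inner carbon and on like steps at other metals, but on none that leave copper on the end carbon, corrected both geometries and energies.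

Turn to the shape, and watch the hydrogen on the metal first. Cu3-H3 passes from 1.60 Å before the step to 1.62 Å at the saddle. Where does that hydrogen meet its new partner? C1-H3 is 1.66 Å at the saddle. What happens between the metal and C1 meanwhile? Cu3-C1 goes from 2.26 Å before the step to 2.13 Å at the saddle point. And the alkene itself? C1-C4 is 1.35 Å before the step and 1.42 Å at the saddle. In the end drawing, C1 holds the former H3, and the phosphines remain on Cu3 beside C4. What can you say of the shape there? Bond lengths at the end are not given, as too few were checked.

Which energy do you read here? Gas-phase electronic energy is meant, measured from the first minimum. The climb to the saddle point is a 9.9 kcal/mol barrier. One starting conformer lies behind the barrier. And the far side? The step ends 18.0 kcal/mol below its start. What do you keep in mind as you read these figures? Zero-point energy is missing from the electronic energies, and a hydrogen moves in this step.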